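Start from the drawn step: `OC[c:1]1nc[cH:3][n:7][n:9]1.c1ccc(C[C:8]#[CH:2])nc1>>OC[c:1]1nc[cH:3][c:8](Cc2ccccn2)[cH:2]1.[N:7]#[N:9]`. In the six-membered ring of `OC[c:1]1nc[cH:3][n:7][n:9]1`, three ring atoms are nitrogen, and N7 and N9 are the two bonded to each other. C1 carries the hydroxymethyl group and is bonded to N9; C3 carries a hydrogen and is bonded to N7. In `[CH:2]#[C:8]Cc1ccccn1` the triple bond joins C8 and C2: C2 is the terminal carbon with its hydrogen, and C8 carries the methylene that links to the pyridine ring. Comparing the two sides, C1-C2 and C3-C8 form, C1-N9 and N7-C3 break, and N7 with N9 leaves as `N#N`. What remains is the new six-membered ring of `OC[c:1]1[cH:2][c:8](Cc2ccccn2)[cH:3]cn1`, which holds C1, C3, C8, C2 and one ring nitrogen.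

As drawn, from left to right, this step is a Diels-Alder reaction of a triazine or pyridazine with an alkyne in which dinitrogen leaves in the same kinetic step. From the saddle point the path followed at this level leads down to the aromatic ring and dinitrogen and passes the bicyclic adduct's geometry without stopping at a minimum.

Open questions for these notes: how high is the saddle point above the separated molecules, how far does that number differ from one level to the next, and how far does the reaction energy differ?

The saddle point and the minima on both sides were optimised at B3LYP-D3(BJ)/def2-SVP, and every other level here is a single point on those geometries. Convention for these notes: the level is B3LYP-D3(BJ)/def2-SVP in the gas phase, the energies are given in electronic energy and a barrier is counted from the separated molecules, unless something else is named. Start at the geometry's own level, where the saddle point comes with a 15.9 kcal/mol barrier above the separated molecules, in electronic energy at B3LYP-D3(BJ)/def2-SVP in the gas phase. The step as a whole carries a -99.6 kcal/mol reaction energy between the separate, relaxed molecules of the two sides, in electronic energy at B3LYP-D3(BJ)/def2-SVP in the gas phase.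

Now the tour: one basis set after another, then the other two names.

What stands on the saddle point at B3LYP/6-31G(d)? The single point there gives a 25.1 kcal/mol barrier above the separated molecules, in electronic energy at B3LYP/6-31G(d)//B3LYP-D3(BJ)/def2-SVP in the gas phase. For the whole step, the entry is a -96.3 kcal/mol reaction energy between the separate, relaxed molecules of the two sides, in electronic energy at B3LYP/6-31G(d)//B3LYP-D3(BJ)/def2-SVP in the gas phase. Set against B3LYP-D3(BJ)/def2-SVP, B3LYP/6-31G(d)//B3LYP-D3(BJ)/def2-SVP raises the barrier, counted from the separated molecules, by 9.2 kcal/mol; both barriers are in electronic energy in the gas phase.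

And at B3LYP-D3(BJ)/6-31G(d)? The saddle point now carries a 14.6 kcal/mol barrier above the separated molecules, in electronic energy at B3LYP-D3(BJ)/6-31G(d)//B3LYP-D3(BJ)/def2-SVP in the gas phase. The two sides of the step are spaced by a -100.0 kcal/mol reaction energy between the separate, relaxed molecules of the two sides, in electronic energy at B3LYP-D3(BJ)/6-31G(d)//B3LYP-D3(BJ)/def2-SVP in the gas phase. Set against B3LYP-D3(BJ)/def2-SVP, B3LYP-D3(BJ)/6-31G(d)//B3LYP-D3(BJ)/def2-SVP lowers the barrier, counted from the separated molecules, by 1.3 kcal/mol; both barriers are in electronic energy in the gas phase.

On to the next basis set, where the calculation has a 20.4 kcal/mol barrier above the separated molecules, in electronic energy at B3LYP-D3(BJ)/def2-TZVP//B3LYP-D3(BJ)/def2-SVP in the gas phase. The whole step comes out with a -98.5 kcal/mol reaction energy between the separate, relaxed molecules of the two sides, in electronic energy at B3LYP-D3(BJ)/def2-TZVP//B3LYP-D3(BJ)/def2-SVP in the gas phase. Set against B3LYP-D3(BJ)/def2-SVP, B3LYP-D3(BJ)/def2-TZVP//B3LYP-D3(BJ)/def2-SVP raises the barrier, counted from the separated molecules, by 4.5 kcal/mol; both barriers are in electronic energy in the gas phase.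

What about PBE0-D3(BJ)/def2-TZVP? This single point yields a 16.9 kcal/mol barrier above the separated molecules, in electronic energy at PBE0-D3(BJ)/def2-TZVP//B3LYP-D3(BJ)/def2-SVP in the gas phase. Beside it goes a -99.2 kcal/mol reaction energy between the separate, relaxed molecules of the two sides, in electronic energy at PBE0-D3(BJ)/def2-TZVP//B3LYP-D3(BJ)/def2-SVP in the gas phase.

Last on the list, the saddle point stands at a 23.6 kcal/mol barrier above the separated molecules, in electronic energy at ωB97X-D/def2-TZVP//B3LYP-D3(BJ)/def2-SVP in the gas phase. For the step as a whole, note a -100.5 kcal/mol reaction energy between the separate, relaxed molecules of the two sides, in electronic energy at ωB97X-D/def2-TZVP//B3LYP-D3(BJ)/def2-SVP in the gas phase. Set against B3LYP-D3(BJ)/def2-SVP, ωB97X-D/def2-TZVP//B3LYP-D3(BJ)/def2-SVP raises the barrier, counted from the separated molecules, by 7.7 kcal/mol; both barriers are in electronic energy in the gas phase.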